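A: In `C=[C:3](/[CH:8]=[C:9](/N)[N:7]=[CH2:6])[CH2:5]C`, C3 carries a terminal methylene, C8, and the methylene C5 of an ethyl group. C8 is doubly bonded to C9, which bears an amino group and N7. N7 is doubly bonded to the methylene C6 and carries no alkyl group as drawn.

B: And the step as drawn?

A: It is written as `C=[C:3](/[CH:8]=[C:9](/N)[N:7]=[CH2:6])[CH2:5]C>>C=[C-:3]/[CH:8]=[C:9](/N)[N+:7](=[CH2:6])[CH2:5]C`.

B: Which bonds must change?

A: C5-N7 forms and C5-C3 breaks. The ethyl group leaves C3 and ends up on N7, across the chain of C3, C8, C9 and N7. The reactant as drawn has no formal charges. The other side has a formal negative charge on C3 and a formal positive charge on N7.

B: What would one expect from the structures alone?

A: The forecaster reasoned that the electron pair of C5-C3 would stay on C3 as a vinylic carbanion. It expected N7 to become an iminium nitrogen. The forecaster argued that this charge separation would be paid for in full, and it expected a zwitterionic product at high energy.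

B: Where would that put the transition state?

A: The forecaster reasoned that such a step should have a transition state resembling its product, so that transition state should be late.

B: And the sequence of the two bonds?

A: The forecaster mistook the nitrogen lone pair, which on the imine N7 is largely localized, for one too delocalized to be a strong nucleophile until C5 came close. On that premise, cleavage of C5-C3 should lead formation of C5-N7 along the path.

B: One stage or two?

A: The forecaster expected a single concerted stage with no intermediate plateau, since the separated fragments would have no independent existence.

B: And the height of the barrier?

A: The forecaster reasoned that the barrier should be the price of breaking an unactivated carbon-carbon single bond to make a zwitterion with only modest delocalization.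

B: Then to the calculation. What do its energies and bond orders refer to?

A: Barriers are counted from the minimum at the reactant end of the path; unless something else is named they are given in electronic energy, in the gas phase, at B3LYP-D3(BJ)/def2-SVP. Charges are IAO charges and bond orders are Wiberg bond orders in the IAO basis.

B: What is there to look at along the climb?

A: The two distances from C5, one to N7 and one to C3, with the bond orders beside them. At 27% of the stretch of the path in which the bonds change the electronic energy at B3LYP-D3(BJ)/def2-SVP in the gas phase is 70.7 kcal/mol above the minimum at the reactant end of the path, with C5-N7 at 2.34 Å (bond order 0.09), C5-C3 at 2.16 Å (0.71).

B: And how do those atoms stand at the top of the climb?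

A: The same two bonds are the ones to read again. At 54% of that stretch the energy is 87.3 kcal/mol, with C5-N7 at 2.16 Å (bond order 0.36), C5-C3 at 2.50 Å (0.28). The point at 54% of that stretch is not the path's end: its energy stands 40.6 kcal/mol above the minimum at the product end of the path. The step carries a reaction energy in electronic energy between the minima at the two ends of the path at B3LYP-D3(BJ)/def2-SVP in the gas phase that comes to 46.7 kcal/mol.

B: Where does the transition state lie on the path?

A: The transition state lies at 54% of the stretch of the path in which the bonds change. The blind forecast that the transition state would be late does not hold: judged by how far the bond changes have come, the transition state is central.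

B: How high is it?

A: The climb to it comes out as an 87.3 kcal/mol barrier in electronic energy above the minimum at the reactant end of the path at B3LYP-D3(BJ)/def2-SVP in the gas phase. Beside that stands a 95.4 kcal/mol barrier in electronic energy above the minimum at the reactant end of the path at ωB97M-V/def2-TZVP//B3LYP-D3(BJ)/def2-SVP in the gas phase. For the height, the blind forecast of 57.0 kcal/mol for the barrier in electronic energy above the minimum at the reactant end of the path at B3LYP-D3(BJ)/def2-SVP in the gas phase was 30.3 kcal/mol too low.

B: Do the two bonds at C5 change together or one after the other?

A: C5-C3 is half changed at 40% of the stretch of the path in which the bonds change, and C5-N7 is half changed at 65% of that stretch. At the transition state, C5-C3 is further along than C5-N7. The blind forecast that C5-C3 would change before C5-N7 along the path holds: along the path C5-N7 lags behind C5-C3. As for the shape of the path, the forecast that the path would run in one stage holds: along the path the bonds change in one stage.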